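Which bonds are made and which are lost in `Br[C:5]([CH:3]=[C:8]=[O:2])=[O:10].CO[C:7]#[CH:1]>>CO[c:7]1[o:10][c:5](Br)[cH:3][c:8](=[O:2])[cH:1]1`, and what does each molecule carry at its reacting atoms?

As drawn, from left to right, this step is a [4+2] cycloaddition of an alpha-oxoketene with an alkyne to a 4H-pyran-4-one.

Two bonds have to be made, O10-C7 and C8-C1, and no bond breaks outright. The remaining changes are changes of drawn bond order. C7-C1, a triple bond in the alkyne, is a double bond in the product. O10-C5 drops to a single bond, C3-C8 drops to a single bond, and C5-C3 rises to a double bond.

The alpha-oxoketene `[O:2]=[C:8]=[CH:3][C:5](=[O:10])Br` is an open chain running from O2 through C8, C3 and C5 to O10. C8 is the ketene carbon and bears no hydrogen, C3 bears one hydrogen, and C5 bears the bromine. The alkyne `[CH:1]#[C:7]OC` has a methoxy group on C7 and one hydrogen on C1.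

The product `CO[c:7]1[cH:1][c:8](=[O:2])[cH:3][c:5](Br)[o:10]1` is a single six-membered ring with one oxygen in it. O10 is that ring oxygen, with the bromine-bearing C5 on one side and the methoxy-bearing C7 on the other. C8 carries O2 as the ring carbonyl, and C3 and C1, one on either side of it, each bear one hydrogen.

Electronic energies in the gas phase are used throughout; by reaction energy is meant the difference between the separate, relaxed molecules of the two sides; both levels are run on one set of geometries, from B3LYP-D3(BJ)/def2-SVP.

This step's reaction energy is -62.6 kcal/mol at B3LYP-D3(BJ)/def2-SVP and -60.2 kcal/mol at ωB97M-V/def2-TZVP, a shift of +2.4 kcal/mol.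

Over 277 counted steps of this class, shifts run from +4.5 kcal/mol to +7.2 kcal/mol in eight cases of ten, with a median of +6.0 kcal/mol; among those counted, this step lies under that span.

As to a further step of the class, add 6.0 kcal/mol to its reaction energy at B3LYP-D3(BJ)/def2-SVP to estimate the one at ωB97M-V/def2-TZVP, give or take 1.5 kcal/mol, that span's farthest reach from its median; what the margin covers is the shift's spread among the counted steps, not the error of either level.

This step by the rule: -62.6 kcal/mol plus 6.0 kcal/mol comes to -56.6 kcal/mol; the value computed at ωB97M-V/def2-TZVP is -60.2 kcal/mol; the two values lie 3.6 kcal/mol apart, outside the margin.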